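Take a look at the reaction on the board: `Clc1ccc(-c2ccc[n:3]c2)cc1.C[C:7](=[O:9])[O:1][OH:2]>>Clc1ccc(-c2ccc[n+:3]([O-:2])c2)cc1.C[C:7]([OH:9])=[O:1]`. The step drawn here, read from left to right, is an oxidation of a pyridine at nitrogen to its N-oxide by a peracid. What sits on the reacting nitrogen, N3? You find two ring carbons, each carrying one hydrogen, in a six-membered ring of five carbons and N3. The substituent stands on the ring carbon beside one of those two: a benzene ring with a chlorine para to the bond between the rings. And on the oxygen side? In the peracid `C[C:7](=[O:9])[O:1][OH:2]`, O2 carries H2 and is joined to O1. O1 is joined to C7, and C7 has a methyl group and a double bond to O9. Count along the chain from H2 to O9 and you meet O2, O1 and C7. Which bonds change? Two bonds form and two break. O2 passes to the nitrogen: N3-O2 forms and O2-O1 breaks. H2 passes to the carbonyl oxygen: O2-H2 breaks and H2-O9 forms. What becomes of the group around C7? C7-O9 drops to a single bond and O1-C7 rises to a double bond, and that gives the acid `C[C:7](=[O:1])[OH:9]`, with the former H2 on O9. And the formal charges as drawn? In `[O-:2][n+:3]1cccc(-c2ccc(Cl)cc2)c1`, N3 carries a plus charge and O2 a minus charge; both atoms are neutral in the reactants. A barrier is counted from the separated molecules; the geometries are those optimised in the gas phase, and a solvent model enters by single-point energies on them; the barriers told here are electronic energies, all at B3LYP-D3(BJ)/def2-SVP. For this step a barrier of 12.2 kcal/mol in the gas phase stands beside one of 9.9 kcal/mol in a conductor-like polarizable continuum model of toluene; the shift with the change of medium is -2.3 kcal/mol. With 57 steps of this class counted, the shift of the barrier has -2.4 kcal/mol as its median and -2.8 kcal/mol to -1.7 kcal/mol as the span of eight in ten; this step belongs to those counted and lies within that span. As for a further step of this class, to get the barrier in the conductor-like model of toluene, take 2.4 kcal/mol off the one in the gas phase; the margin that goes with the estimate is 0.7 kcal/mol, the span's greatest distance from the median; such a margin leaves the continuum model's own error aside. With this step's own numbers the rule reads 12.2 kcal/mol less 2.4 kcal/mol, or 9.8 kcal/mol; the barrier computed in the conductor-like model of toluene is 9.9 kcal/mol, and that leaves 0.1 kcal/mol, inside the margin; without the 2.4 kcal/mol of the rule the gap is 2.3 kcal/mol.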